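`C/[N+:7]([CH2-:5])=[CH:3]/[C:1](C)=[O:10].c1coc([C:6]#[CH:4])n1`

On the board we have an acetyl group on C3, a methyl group on N7 next to the methylene end C5, and an oxazole ring on C6 of the alkyne: `C/[N+:7]([CH2-:5])=[CH:3]/[C:1](C)=[O:10].c1coc([C:6]#[CH:4])n1>>C[N:7]1[CH2:5][C:6](c2ncco2)=[CH:4][C@@H:3]1[C:1](C)=[O:10]`. We see two bonds form, C3-C4 and C5-C6. We also see C4-C6 drawn triple on the left and double on the right, and C3-N7 drawn double on the left and single on the right. The product carries a five-membered ring. The step drawn here, read from left to right, is a 1,3-dipolar cycloaddition of an azomethine ylide to an alkyne.

What height do we give the climb from these structures alone? The forecaster reasoned that azomethine ylides would be very reactive dipoles. It reasoned that the acetyl group would stabilise this one and raise its barrier. The forecaster thought the oxazole ring would activate the alkyne only moderately. It expected dispersion between the two pi systems to trim the barrier slightly. On the energy of the whole step, the forecaster argued that two strong carbon-carbon bonds would form at the expense of one alkyne pi bond and the delocalised pi system of the ylide. It expected the new ring and the retained double bond to make the reaction release energy. It thought the lost conjugation with the acetyl group would offset this only in part.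

Now we turn to the calculation, and we fix our convention: unless the sentence names something else, read every energy as electronic energy at ωB97M-V/def2-TZVP on geometries from B3LYP-D3(BJ)/def2-SVP in the gas phase and every barrier as measured from the separated molecules. We start from bare electronic energy, where the saddle point stands at a 3.5 kcal/mol barrier above the separated molecules, in electronic energy at ωB97M-V/def2-TZVP//B3LYP-D3(BJ)/def2-SVP in the gas phase. The blind forecast of 12.0 kcal/mol for the barrier in electronic energy above the separated molecules at ωB97M-V/def2-TZVP//B3LYP-D3(BJ)/def2-SVP in the gas phase lies 8.5 kcal/mol over the calculated value.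

Let us walk through the kinds of energy. Zero-point energy brings us to a 4.2 kcal/mol barrier above the separated molecules, in electronic energy with zero-point energy at ωB97M-V/def2-TZVP//B3LYP-D3(BJ)/def2-SVP in the gas phase. Enthalpy comes next, with a 4.1 kcal/mol barrier above the separated molecules, in enthalpy at ωB97M-V/def2-TZVP//B3LYP-D3(BJ)/def2-SVP in the gas phase. We then write down a 15.5 kcal/mol barrier above the separated molecules, in free energy (harmonic, 1 atm) at ωB97M-V/def2-TZVP//B3LYP-D3(BJ)/def2-SVP in the gas phase. Grimme's treatment of the low modes gives a 17.2 kcal/mol barrier above the separated molecules, in free energy (low modes after Grimme, 1 atm) at ωB97M-V/def2-TZVP//B3LYP-D3(BJ)/def2-SVP in the gas phase.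

The standard state of a free energy is the fixed pressure or concentration assigned to every species, and for dissolved species it is a fixed molar concentration. On that molar scale we have a 13.6 kcal/mol barrier above the separated molecules, in free energy (harmonic, 1 M) at ωB97M-V/def2-TZVP//B3LYP-D3(BJ)/def2-SVP in the gas phase. With Grimme's low modes on the same scale we have a 15.3 kcal/mol barrier above the separated molecules, in free energy (low modes after Grimme, 1 M) at ωB97M-V/def2-TZVP//B3LYP-D3(BJ)/def2-SVP in the gas phase.

Where do we start the count? The complex of the two partners offers another zero, and from it we read an 11.9 kcal/mol barrier above the complex of the two partners, in electronic energy at ωB97M-V/def2-TZVP//B3LYP-D3(BJ)/def2-SVP in the gas phase. From that complex the molar free energy gives a 12.1 kcal/mol barrier above the complex of the two partners, in free energy (harmonic, 1 M) at ωB97M-V/def2-TZVP//B3LYP-D3(BJ)/def2-SVP in the gas phase. Counted from the complex of the two partners the barrier in electronic energy at B3LYP-D3(BJ)/def2-SVP in the gas phase is 11.2 kcal/mol higher than counted from the separated molecules. One caution: in a basis of this size each partner borrows the other's basis functions once the two are close, which lowers the complex and the transition state by a few kcal/mol against the separated molecules (basis-set superposition).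

Where does the step lead? The path has a -63.4 kcal/mol reaction energy between the minima at the two ends of the path, in electronic energy at ωB97M-V/def2-TZVP//B3LYP-D3(BJ)/def2-SVP in the gas phase. We also note a -56.9 kcal/mol reaction energy between the minima at the two ends of the path, in electronic energy at B3LYP-D3(BJ)/def2-SVP in the gas phase. The two sides show a -77.4 kcal/mol reaction energy between the separate, relaxed molecules of the two sides, in electronic energy at ωB97M-V/def2-TZVP//B3LYP-D3(BJ)/def2-SVP in the gas phase. The blind forecast of -52.0 kcal/mol for the reaction energy in electronic energy between the separate, relaxed molecules of the two sides at ωB97M-V/def2-TZVP//B3LYP-D3(BJ)/def2-SVP in the gas phase lies 25.4 kcal/mol over the calculated value.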